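The ring in which the bonds change is spanned by the labelled atoms of the reaction `[CH:7]#[N+:9][O-:3].CSC1=CC(=O)[CH:6]=[CH:2]C1=O>>CSC1=CC(=O)[C@@H:6]2[CH:7]=[N:9][O:3][C@@H:2]2C1=O`: at the saddle point, C7, N9, O3, C2 and C6 form a ring of five atoms. As drawn, from left to right, this step is a 1,3-dipolar cycloaddition of a nitrile oxide to an alkene. On the left, C7 carries one hydrogen and a triple bond to N9, and N9 carries O3. The partner is a six-membered ring with two carbonyl groups, and C6 and C2 are the doubly bonded pair between them; a methylsulfanyl group stands on the other ring double bond. Two bonds form, C7-C6 and O3-C2. C6-C2 drops to a single bond, and C7-N9 is drawn double on the right. The saddle point and the minima on both sides were optimised at B3LYP-D3(BJ)/def2-SVP, and every other level named here is a single point on those geometries. How high is the barrier at each level? How far do the numbers differ from one level to the next? What reaction energy does each level give?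

Unless something else is named, barriers are counted from the separated molecules and given in electronic energy, in the gas phase, at B3LYP-D3(BJ)/def2-SVP. Starting from the level of the geometries themselves, the calculation finds a barrier that comes to 6.5 kcal/mol above the separated molecules, in electronic energy at B3LYP-D3(BJ)/def2-SVP in the gas phase. With that functional kept and another basis set in place, the same geometries return a barrier that comes to 4.8 kcal/mol above the separated molecules, in electronic energy at B3LYP-D3(BJ)/6-31G(d)//B3LYP-D3(BJ)/def2-SVP in the gas phase. A second functional enters on two basis sets. On the basis set of the geometries, it comes out with a barrier that comes to 6.0 kcal/mol above the separated molecules, in electronic energy at PBE0-D3(BJ)/def2-SVP//B3LYP-D3(BJ)/def2-SVP in the gas phase. On its other basis set, those geometries yield a barrier that comes to 7.9 kcal/mol above the separated molecules, in electronic energy at PBE0-D3(BJ)/def2-TZVP//B3LYP-D3(BJ)/def2-SVP in the gas phase. A third functional, again on the basis set of the geometries, delivers a barrier that comes to 10.2 kcal/mol above the separated molecules, in electronic energy at ωB97X-D/def2-SVP//B3LYP-D3(BJ)/def2-SVP in the gas phase. A fourth, with a basis set of its own, arrives at a barrier that comes to 11.5 kcal/mol above the separated molecules, in electronic energy at M06-2X/6-311+G(d,p)//B3LYP-D3(BJ)/def2-SVP in the gas phase.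

The two ends of the path come next, in the same order of levels. The level of the geometries places them at a reaction energy of -33.9 kcal/mol between the separate, relaxed molecules of the two sides, in electronic energy at B3LYP-D3(BJ)/def2-SVP in the gas phase. Its companion with the other basis set returns a reaction energy of -38.4 kcal/mol between the separate, relaxed molecules of the two sides, in electronic energy at B3LYP-D3(BJ)/6-31G(d)//B3LYP-D3(BJ)/def2-SVP in the gas phase. The second functional gives a reaction energy of -40.8 kcal/mol between the separate, relaxed molecules of the two sides, in electronic energy at PBE0-D3(BJ)/def2-SVP//B3LYP-D3(BJ)/def2-SVP in the gas phase. On its other basis set, the calculation finds a reaction energy of -39.2 kcal/mol between the separate, relaxed molecules of the two sides, in electronic energy at PBE0-D3(BJ)/def2-TZVP//B3LYP-D3(BJ)/def2-SVP in the gas phase. The third functional comes out with a reaction energy of -40.4 kcal/mol between the separate, relaxed molecules of the two sides, in electronic energy at ωB97X-D/def2-SVP//B3LYP-D3(BJ)/def2-SVP in the gas phase. The fourth yields a reaction energy of -40.5 kcal/mol between the separate, relaxed molecules of the two sides, in electronic energy at M06-2X/6-311+G(d,p)//B3LYP-D3(BJ)/def2-SVP in the gas phase.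

What does each change of level amount to for the barrier, set against the level of the geometries? The basis set comes up for the opening functional. In electronic energy in the gas phase, the change from B3LYP-D3(BJ)/def2-SVP to B3LYP-D3(BJ)/6-31G(d)//B3LYP-D3(BJ)/def2-SVP lowers the barrier, counted from the separated molecules, by 1.7 kcal/mol. Now the second functional, on its two basis sets. In electronic energy in the gas phase, the change from B3LYP-D3(BJ)/def2-SVP to PBE0-D3(BJ)/def2-SVP//B3LYP-D3(BJ)/def2-SVP moves the barrier, counted from the separated molecules, by 0.5 kcal/mol: the two values count as about the same. In electronic energy in the gas phase, the change from B3LYP-D3(BJ)/def2-SVP to PBE0-D3(BJ)/def2-TZVP//B3LYP-D3(BJ)/def2-SVP raises the barrier, counted from the separated molecules, by 1.4 kcal/mol. Two levels remain, the third functional and then the fourth. In electronic energy in the gas phase, the change from B3LYP-D3(BJ)/def2-SVP to ωB97X-D/def2-SVP//B3LYP-D3(BJ)/def2-SVP raises the barrier, counted from the separated molecules, by 3.7 kcal/mol. In electronic energy in the gas phase, the change from B3LYP-D3(BJ)/def2-SVP to M06-2X/6-311+G(d,p)//B3LYP-D3(BJ)/def2-SVP raises the barrier, counted from the separated molecules, by 5.0 kcal/mol.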